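Two rival paths set out from one six-membered cyclic ester, drawn as `C[C@H:1]1[C:9](=O)[O:5][CH2:4][CH:7]=[C:6]1Cl` for the Z-alkene path and as `C[C@@H:1]1[C:9](=O)[O:5][CH2:4][CH:7]=[C:6]1Cl` for the E-alkene path; the two drawings differ in the configuration at C1 alone. They are mirror images, and either enantiomer can take either path. Round the ring, C1 carries the methyl group and is bonded to the carbonyl carbon C9, C9 is bonded to the ring oxygen O5, O5 to the methylene carbon C4, and C4 to C7, while C7 is double-bonded to C6, the carbon that bears chlorine and closes the ring back to C1. Both paths expel carbon dioxide from this ring: `C[C@H:1]1[C:9](=O)[O:5][CH2:4][CH:7]=[C:6]1Cl>>C/[CH:1]=[C:6](\Cl)[CH:7]=[CH2:4].O=[C:9]=[O:5]` on the Z-alkene path and `C[C@@H:1]1[C:9](=O)[O:5][CH2:4][CH:7]=[C:6]1Cl>>C/[CH:1]=[C:6](/Cl)[CH:7]=[CH2:4].O=[C:9]=[O:5]` on the E-alkene path. The list of changes is the same on both. C1-C9 breaks and C4-O5 breaks, which frees C9 and O5 as part of carbon dioxide. O5-C9 rises to a double bond. In the carbon chain that stays, C1-C6 rises to a double bond, C7-C4 rises to a double bond, and C6-C7 drops to a single bond. What differs is the name of the new C1-C6 double bond in the product: one path ends in the Z-alkene `C=C/C(Cl)=C/C`, the other in the E-alkene `C=C/C(Cl)=C\C`, each beside carbon dioxide.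

Three questions stand open. How far has each breaking bond come at the transition state of each path? How high is each barrier? And does anything in the geometry of the two transition states go along with the gap between the barriers?

By bond order is meant the Wiberg bond order in the IAO basis, at B3LYP-D3(BJ)/def2-SVP. The geometry comes in here with the two breaking bonds. The saddle point on the way to `[CH2:4]=[CH:7]/[C:6](Cl)=[CH:1]/C` shows lengths of 1.81 Å for C1-C9 and 2.14 Å for C4-O5 at the Z-alkene transition state. Which of the two has come further? At the Z-alkene transition state, C4-O5 is further along than C1-C9. The saddle point on the way to `[CH2:4]=[CH:7]/[C:6](Cl)=[CH:1]\C` shows lengths of 1.77 Å for C1-C9 and 2.21 Å for C4-O5 at the E-alkene transition state, and the same question goes to this structure: at the E-alkene transition state, C4-O5 is further along than C1-C9. Where does each saddle point lie between its reactant and its products? The transition state is central in both paths. Set against each other bond by bond, the two paths are about the same in the share of its change in bond order that C1-C9 has made and the share of its change in bond order that C4-O5 has made, all at the transition state.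

What remains is the energy of these saddle points. What follows is electronic energy at ωB97M-V/def2-TZVP on geometries from B3LYP-D3(BJ)/def2-SVP in the gas phase wherever nothing else is named, with each barrier counted from the reactant at its lowest located minimum. In the calculation, from the E-alkene path to the Z-alkene path the barrier in electronic energy above the reactant at its lowest located minimum at ωB97M-V/def2-TZVP//B3LYP-D3(BJ)/def2-SVP in the gas phase goes down by 6.9 kcal/mol, from 50.2 kcal/mol to 43.3 kcal/mol. The Z-alkene path is favoured over the E-alkene path, of the paths computed.

With the energies in place, the two geometries can be set side by side, one breaking bond at a time. For the bond from the methyl-bearing carbon to the carbonyl carbon, C1-C9 at the E-alkene transition state, 1.77 Å, is shorter than that bond at the Z-alkene transition state, 1.81 Å. For the bond from the ring oxygen to the methylene carbon, C4-O5 at the E-alkene transition state, 2.21 Å, is longer than that bond at the Z-alkene transition state, 2.14 Å. A second pair of barriers stands beside the one above: the barrier in electronic energy above the reactant at its lowest located minimum at B3LYP-D3(BJ)/def2-SVP in the gas phase on the E-alkene path, 44.1 kcal/mol, is higher than that on the Z-alkene path, 37.4 kcal/mol. Beyond each saddle point lie the diene and carbon dioxide, and for these two end points the reaction energy in electronic energy between the separate, relaxed molecules of the two sides at ωB97M-V/def2-TZVP//B3LYP-D3(BJ)/def2-SVP in the gas phase on the Z-alkene path, -0.8 kcal/mol, is lower than that on the E-alkene path, 1.1 kcal/mol. And the C4-O5 distance at the transition state: does it go along with the barrier? In this pair the lower barrier in electronic energy above the reactant at its lowest located minimum at ωB97M-V/def2-TZVP//B3LYP-D3(BJ)/def2-SVP in the gas phase goes with the shorter C4-O5 distance at the transition state.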